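`CS(=O)(=O)[N:8]=[N+:3]=[N-:2].C/[CH:5]=[CH:6]/[N+](=O)[O-]`

N8-C6 and N2-C5 on one path, N8-C5 and N2-C6 on the other: these are the bonds to be made when `CS(=O)(=O)[N:8]=[N+:3]=[N-:2]` meets `C/[CH:5]=[CH:6]/[N+](=O)[O-]`. In the labelled azide, N8 carries the methanesulfonyl group, N3 stands in the middle of the nitrogen chain and N2 is its terminal atom. In the labelled alkene, C6 carries the nitro group and C5 the methyl group, and each of these two carbons has one hydrogen. Two bonds form on each path, and every atom of both molecules stays in the product. N8-N3 drops to a single bond, and C5-C6 drops to a single bond. N8, N3, N2, C5 and C6 end up in a ring of five atoms.

The fork lies in which carbon goes to which nitrogen. The path named nitro-bearing carbon at substituted nitrogen joins C6 to N8 and leads to `C[C@@H:5]1[N:2]=[N:3][N:8](S(C)(=O)=O)[C@H:6]1[N+](=O)[O-]`, with the nitro group on the ring carbon next to the sulfonyl-bearing nitrogen. The path named nitro-bearing carbon at terminal nitrogen joins C6 to N2 and leads to `C[C@H:5]1[C@H:6]([N+](=O)[O-])[N:2]=[N:3][N:8]1S(C)(=O)=O`, with the methyl-bearing carbon bound to N8. How far have the new bonds come at each saddle point, how high is each barrier, and where do the two transition states differ?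

Take the geometries of the saddle points to begin with. At each transition state the reacting atoms form a ring of five atoms. For all that comes next, bond orders are Wiberg bond orders in the IAO basis and charges are IAO charges, at B3LYP-D3(BJ)/def2-SVP. Which distance is the shorter where N8 meets C6? N2-C5 at the transition state of the nitro-bearing carbon at substituted nitrogen path, 2.03 Å, is shorter than N8-C6, 2.10 Å. And which is the shorter where N8 meets C5? N8-C5 at the transition state of the nitro-bearing carbon at terminal nitrogen path, 2.04 Å, is shorter than N2-C6, 2.22 Å. Where does each saddle point stand along its own path? In the calculation, the transition state is early in both paths.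

Both saddle points now stand as structures. How high does each one lie? Unless the sentence names something else, read every energy as electronic energy at ωB97M-V/def2-TZVP on geometries from B3LYP-D3(BJ)/def2-SVP in the gas phase and every barrier as measured from the separated molecules. Across the fork, going from the nitro-bearing carbon at substituted nitrogen path to the nitro-bearing carbon at terminal nitrogen path lowers the barrier in electronic energy above the separated molecules at ωB97M-V/def2-TZVP//B3LYP-D3(BJ)/def2-SVP in the gas phase by 4.0 kcal/mol, from 21.0 kcal/mol to 17.0 kcal/mol. For the fork as a whole, the nitro-bearing carbon at terminal nitrogen path is favoured over the nitro-bearing carbon at substituted nitrogen path, of the paths computed.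

With the barriers in place, the question turns to the transition states themselves. What do the charges say about the four atoms that take part in the new bonds? At the two nitrogens, the two paths are about the same in the charge on N8 and the charge on N2, all at the transition state. On the path joining N8 to C6, the carbons show C6 with a charge of -0.08 e at the transition state of the nitro-bearing carbon at substituted nitrogen path and C5 with a charge of -0.10 e. On the path joining N8 to C5, the carbons show C5 with a charge of -0.04 e at the transition state of the nitro-bearing carbon at terminal nitrogen path and C6 with a charge of -0.14 e.

Then the two rings themselves. They hold the same atoms and differ in which ring carbon is bound to N8. How do their energies compare? In the calculation, the reaction energy in electronic energy between the separate, relaxed molecules of the two sides at ωB97M-V/def2-TZVP//B3LYP-D3(BJ)/def2-SVP in the gas phase on the nitro-bearing carbon at terminal nitrogen path, -26.6 kcal/mol, is higher than that on the nitro-bearing carbon at substituted nitrogen path, -30.6 kcal/mol.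

One question is left: how do the two barriers stand on the level used for the geometries? There, the barrier in electronic energy above the separated molecules at B3LYP-D3(BJ)/def2-SVP in the gas phase on the nitro-bearing carbon at terminal nitrogen path, 9.8 kcal/mol, is lower than that on the nitro-bearing carbon at substituted nitrogen path, 12.5 kcal/mol.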